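`[CH2:5]=[N+:2]=[N-:6].C[C:7]#[C:8]CO>>C[C:7]1=[C:8](CO)[N:6]=[N:2][CH2:5]1`

`[CH2:5]=[N+:2]=[N-:6].C[C:7]#[C:8]c1ccccc1>>C[C:7]1=[C:8](c2ccccc2)[N:6]=[N:2][CH2:5]1`

Taken from left to right as drawn, each of the two reactions is a 1,3-dipolar cycloaddition of a diazo compound to an alkyne.

The hydroxymethyl member and the phenyl member have the same diazo compound on the left-hand side, its chain running from the methylene end C5 through N2 to N6, with a positive formal charge on N2 and a negative one on N6. Beside it stands an alkyne, with C7 and C8 joined by the triple bond and a methyl group on C7. On the right-hand side of each reaction stands a single molecule with a ring of five atoms. Its sequence runs C5, N2, N6, C8, C7. Two bonds are present on the right-hand side that the left-hand side lacks: the new bond C5-C7, between the methylene end and the alkyne carbon bearing the methyl group, and the new bond N6-C8, between the terminal nitrogen and the second alkyne carbon. C7-C8 drops to a double bond, C5-N2 drops to a single bond, and the formal charges on N2 and N6 are gone. The one group that is changed is the substituent on C8: hydroxymethyl in the hydroxymethyl member, phenyl in the phenyl member. On the left-hand side this group sits directly on C8, an atom whose bonds change; on the right-hand side it sits on the same atom, now a ring carbon bonded to N6 and doubly bonded to C7.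

Reactants and products keep the structures optimised at B3LYP-D3(BJ)/def2-SVP, at whichever level their energy is computed; right-hand side less left-hand side, taken between the separate, relaxed molecules of the two sides: that is either member's reaction energy; reaction energies are ranked with their signs, the more negative being the lower, and not ranked at 1.0 kcal/mol or less apart; neither the kind of energy nor the medium changes: each number is an electronic reaction energy in the gas phase. Taken at B3LYP/def2-SVP, the reaction energy is -49.6 kcal/mol in the hydroxymethyl member's case and -45.8 kcal/mol in the phenyl member's: a difference of 3.8 kcal/mol, and the hydroxymethyl member lies lower. At B3LYP-D3(BJ)/def2-SVP, -55.4 kcal/mol is computed as the reaction energy of the hydroxymethyl member, -52.7 kcal/mol as that of the phenyl member; the two differ by 2.7 kcal/mol, with the hydroxymethyl member the lower. On paper, the phenyl member's reaction forwards and the hydroxymethyl member's backwards add up to an exchange, whose energy is the phenyl member's reaction energy less the hydroxymethyl member's. Putting B3LYP-D3(BJ)/def2-SVP in place of B3LYP/def2-SVP shifts the hydroxymethyl member's reaction energy by -5.8 kcal/mol and the phenyl member's by -6.9 kcal/mol: the difference goes from +3.8 kcal/mol to +2.7 kcal/mol, a change of 1.1 kcal/mol. From 491 reactions of this class 566 pairs were formed and counted: signs aside, the median is 6.8 kcal/mol for a reaction energy's shift and 0.8 kcal/mol for a difference's change, and 1.6 kcal/mol bounds the change in eight pairs out of ten; a lower member is named at B3LYP/def2-SVP in 415 pairs; at B3LYP-D3(BJ)/def2-SVP that member stays lower in 372, gives way in 7, and the call is too close in 36; this pair is one of the pairs counted for the class. In the case of one more pair from this class, take the difference as it stands at B3LYP/def2-SVP and use that value at B3LYP-D3(BJ)/def2-SVP: eight pairs out of ten stay within 1.6 kcal/mol; the lower member stays the lower in 372 of 415 pairs that can be ranked; for a single reaction energy the median shift is 6.8 kcal/mol: at least twice a difference's 0.8 kcal/mol; the accuracy of either level is not what these counts test. The rule, applied to this pair, misses by 1.1 kcal/mol, within the 1.6 kcal/mol allowed; and the hydroxymethyl member keeps the lower reaction energy from B3LYP/def2-SVP to B3LYP-D3(BJ)/def2-SVP.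

How often such an estimate holds was counted on some computed cases of the class; for further cases it may hold less often.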